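Given the reaction `CN1[CH2:1][C:9](F)=[C:5](C)[CH2:4]1>>Cn1[cH:1][c:9](F)[c:5](C)[cH:4]1.[H][H]` and the reaction `CC(C)[C:9]1=[C:5](C)[CH2:4]N(C)[CH2:1]1>>CC(C)[c:9]1[c:5](C)[cH:4]n(C)[cH:1]1.[H][H]`, what does exchanging the fluoro group on C9 for an isopropyl group do to the barrier?

The drawings settle the setting. C1 and C4 are the saturated ring carbons, and both are bonded to the ring nitrogen, which carries a methyl group. C1 bears H1 and C4 bears H4, the two hydrogens that leave. C9 and C5 are the doubly bonded carbons between them. C5 sits next to C4 and carries a methyl group in both members. The group that varies stands on C9, directly bonded to C1: it sits next to an atom that loses a bond, and on neither of the atoms that lose a hydrogen. H1-H4 forms, H1-C1 breaks and C4-H4 breaks. In the drawn product, C1-C9 and C5-C4 rise to double bonds, while C9-C5 drops to a single bond, and the ring is a pyrrole.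

The forecaster reasoned that fluorine would polarise the neighbouring H1-C1 bond and make H1 easier to transfer to H4. In the forecaster's view the lone pairs of fluorine would add stabilisation as the ring flattened. The isopropyl group was thought to help neither hydrogen depart, and it would have to rotate at some cost as the ring flattened. The forecaster concluded that the fluoro member would have the lower barrier, and it guessed the size of the gap as well.

For the energies, what follows is electronic energy at ωB97M-V/def2-TZVP on geometries from B3LYP-D3(BJ)/def2-SVP in the gas phase wherever nothing else is named, with each barrier counted from the reactant at its lowest located minimum. As for the sign of the effect in the calculation, the blind forecast that the fluoro member would have the lower barrier does not hold: the barrier in electronic energy above the reactant at its lowest located minimum at ωB97M-V/def2-TZVP//B3LYP-D3(BJ)/def2-SVP in the gas phase for the isopropyl member, 48.9 kcal/mol, is lower than that for the fluoro member, 51.1 kcal/mol. The blind forecast of 1.5 kcal/mol for the gap by which the fluoro member would lie below the other, both barriers taken in electronic energy above the reactant at its lowest located minimum at ωB97M-V/def2-TZVP//B3LYP-D3(BJ)/def2-SVP in the gas phase, came out 3.7 kcal/mol too large. Stated from one member to the other, the barrier in electronic energy above the reactant at its lowest located minimum at ωB97M-V/def2-TZVP//B3LYP-D3(BJ)/def2-SVP in the gas phase of the fluoro member lies 2.2 kcal/mol above that of the isopropyl member.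

Now the transition state of each member. The charges are IAO charges and the bond orders are of Wiberg's kind, in the IAO basis, at B3LYP-D3(BJ)/def2-SVP. The group on C9 stands next to C1. The bond to ask about next is H1-C1, set beside C4-H4, the other bond that breaks. At the transition state of the fluoro member, H1-C1 and C4-H4 are about equally far along. At the transition state of the isopropyl member, H1-C1 and C4-H4 are about equally far along. Along the path as a whole, the transition state is central in both members. The two members are about the same in the mean share of their change in bond order that the three forming and breaking bonds have made, the charge on H1, the charge on C4, the charge on H4 and the synchronicity, all at the transition state.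

The atom beside the varied group remains to be examined. The fluoro member has a charge of -0.12 e on C1 at the transition state of the fluoro member, and the isopropyl member has a charge of -0.10 e on C1 at the transition state of the isopropyl member.

The step ends with the pyrrole and the hydrogen molecule apart, and there the reaction energy in electronic energy between the separate, relaxed molecules of the two sides at ωB97M-V/def2-TZVP//B3LYP-D3(BJ)/def2-SVP in the gas phase for the fluoro member, 11.3 kcal/mol, is higher than that for the isopropyl member, 8.7 kcal/mol. For the barriers once more, the barrier in electronic energy above the reactant at its lowest located minimum at B3LYP-D3(BJ)/def2-SVP in the gas phase for the fluoro member, 48.4 kcal/mol, is higher than that for the isopropyl member, 46.3 kcal/mol.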